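A: Here is the step: `CN(C)C(=O)[C@H:2]([CH3:3])[Se@:7](C)=[O:8]>>CN(C)C(=O)[CH:2]=[CH2:3].C[Se:7][OH:8]`.

B: Which bonds have to be made and broken?

A: H3-O8 forms, H3-C3 breaks and C2-Se7 breaks.

B: That makes one bond formed and two broken. What else changes?

A: C3-C2 rises to a double bond, and Se7-O8 drops to a single bond.

B: Read the reactant for me. What stands on each of these atoms?

A: The selenoxide `CN(C)C(=O)[C@H:2]([CH3:3])[Se@:7](C)=[O:8]` has C2 bearing one hydrogen, the carbonyl carbon of the dimethylamide group, the methyl carbon C3 and Se7. Se7 bears a methyl group and O8, drawn with a double bond.

B: And where does H3 start?

A: On C3, as one of its three hydrogens. The chain from O8 to H3 runs through Se7, C2 and C3.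

B: Is a second reagent drawn on the left?

A: The left side holds one molecule, and O8 and H3 both belong to it.

B: What comes out?

A: Two products. In `[CH2:3]=[CH:2]C(=O)N(C)C`, C2 and C3 are joined by a double bond, the dimethylamide group stands on C2, and C3 is a methylene end. In `C[Se:7][OH:8]`, Se7 keeps its methyl group, and O8 stands between Se7 and H3.

B: Which parts stay untouched?

A: The carbonyl group, the two methyl groups on nitrogen and the methyl group on Se7 are drawn alike on both sides.

B: And the stereocentres?

A: The reactant is drawn with a defined configuration at C2 and at Se7. The products are drawn with none.

B: What does the saddle point look like?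

A: In the calculation the reacting atoms there form a ring of five atoms, H3, C3, C2, Se7 and O8, and in this transition state the amide carbonyl group is s-cis to the forming C3-C2 double bond.

B: How high is the barrier to that transition state?

A: Energies are electronic, at B3LYP-D3(BJ)/def2-SVP; the barrier is counted from the minimum at the reactant end of the path; each number in a solvent rests on single points at the gas-phase geometries and is set against the gas phase; 0.5 kcal/mol or less counts as about the same. For this step the calculation finds a barrier of 14.3 kcal/mol in the gas phase.

B: With the conductor-like model, acetonitrile raises the barrier by 2.8 kcal/mol; toluene raises it by 1.5 kcal/mol.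

A: With SMD, acetonitrile raises the barrier by 2.6 kcal/mol; toluene raises it by 1.2 kcal/mol.

B: The conductor-like model and SMD lie within 0.5 kcal/mol of each other in the barrier, for each solvent.

A: By charge is meant the IAO charge. The named atoms as drawn are C2, C3, Se7, O8 and H3; at them H3-O8 forms, H3-C3 breaks, C2-Se7 breaks, C3-C2 rises to a double bond and Se7-O8 drops to a single bond.

B: The named atoms bear 0.50 e less charge, whatever its sign, at the transition state than at the reactant end of the path. In every 100 steps computed alike whose named atoms bear over 0.10 e less charge, signs aside, at the transition state, acetonitrile in the conductor-like model lowers the barrier in 31, raises it in 33 and leaves it about the same in 36: this step belongs to the 33 with the higher barrier; in SMD acetonitrile raises this step's barrier. With the geometries unchanged, a better level, ωB97M-V/def2-TZVP, gives this step a gas-phase barrier of 22.9 kcal/mol.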